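What has to be known first is where the frontier orbitals of the two molecules lie, and for that the molecules need names: partner A is `COC[N:1]=[N+:4]=[N-:6]`, which bears N1, N4 and N6, and partner B is `[CH2:8]=[C:3](C)C(=O)CC`, which bears C3 and C8. The calculation places the HOMO of partner A at -7.3 eV at B3LYP-D3(BJ)/def2-SVP and the LUMO of partner A at -0.8 eV at B3LYP-D3(BJ)/def2-SVP. For the other molecule it has the HOMO of partner B at -6.8 eV at B3LYP-D3(BJ)/def2-SVP and the LUMO of partner B at -1.5 eV at B3LYP-D3(BJ)/def2-SVP. Across which pair of orbitals do electrons have the cheaper passage? The gap from the HOMO of partner A to the LUMO of partner B at B3LYP-D3(BJ)/def2-SVP, 5.8 eV, and the gap from the HOMO of partner B to the LUMO of partner A at B3LYP-D3(BJ)/def2-SVP, 6.0 eV, are about the same.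

Orbital energies alone name no bonds, so the drawn structures come next: `COC[N:1]=[N+:4]=[N-:6].CCC(=O)[C:3](C)=[CH2:8]>>CCC(=O)[C@@:3]1(C)[N:6]=[N:4][N:1](COC)[CH2:8]1`. As drawn, from left to right, this step is a 1,3-dipolar cycloaddition of an azide to an alkene.

What do the structures demand? Two bonds have to form, N1-C8 and N6-C3, and a ring of five atoms closes. C8-C3 drops to a single bond. N1-N4 drops to a single bond as well. The methoxymethyl group stands on N1, at one end of the azide, and N6 is the other end. On the alkene, C8 is a bare methylene end, whereas C3 carries a methyl group and the carbonyl group. Does anything lie between the two ends of the path, an intermediate for instance? The path runs in one stage.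

How long are the new bonds at the saddle point? The optimised structure has lengths of 2.05 Å for N1-C8 and 2.28 Å for N6-C3 at the transition state. Length is only one measure, and bond order is the next to ask for. Bond orders are Wiberg bond orders in the IAO basis and charges are IAO charges, at B3LYP-D3(BJ)/def2-SVP. The two new bonds stand at an N1-C8 bond order of 0.39 at the transition state and an N6-C3 bond order of 0.27. The old bonds of the alkene and the azide stand at a C8-C3 bond order of 1.47 and an N1-N4 bond order of 1.41. How far has each new bond come? N1-C8 has made 40% of its change in bond order, and N6-C3 has made 29% of its change in bond order. Where, then, does this point lie between the two ends? The two forming bonds have made 35% of their change in bond order on average, and the saddle point is early.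

Only now is the cost worth asking for. Unless something else is named, an energy here is an electronic energy at ωB97M-V/def2-TZVP on geometries from B3LYP-D3(BJ)/def2-SVP in the gas phase and a barrier is counted from the complex of the two partners. How high is the climb? The calculation arrives at a 20.2 kcal/mol barrier above the complex of the two partners, in electronic energy at ωB97M-V/def2-TZVP//B3LYP-D3(BJ)/def2-SVP in the gas phase. And where does the step end? Its last figure is a reaction energy that comes to -24.7 kcal/mol between the minima at the two ends of the path, in electronic energy at ωB97M-V/def2-TZVP//B3LYP-D3(BJ)/def2-SVP in the gas phase.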